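`C/[CH:4]=[CH:1]/[CH:6]=[CH2:2].C[C:5]([N+](=O)[O-])=[CH2:7]`

Two new single bonds have to be made, C2-C5 and C4-C7, and no bond is broken outright. The diene `[CH2:2]=[CH:6]/[CH:1]=[CH:4]/C` offers its two terminal carbons of the conjugated chain: C2, a methylene end, and C4, which carries a methyl group. The alkene `[CH2:7]=[C:5](C)[N+](=O)[O-]` offers C5, which bears both a methyl group and the nitro group, and C7, its methylene end. In the drawn structures C2-C6 drops to a single bond, C1-C4 drops to a single bond, and C5-C7 drops to a single bond, while C6-C1 rises to a double bond. The product `C[C@H:4]1[CH:1]=[CH:6][CH2:2][C@:5](C)([N+](=O)[O-])[CH2:7]1` is a cyclohexene in which C5 has become a quaternary carbon and C4 a second stereocentre. At the saddle point the reacting atoms C1, C6, C2, C5, C7 and C4 form a ring of six atoms, and the approach is exo. The saddle point and the minima on both sides were optimised at B3LYP-D3(BJ)/def2-SVP; the remaining levels are single points on these structures. How high is the barrier, and by how much does the number differ between the levels? A convention is needed before any energy is quoted: what follows is electronic energy at B3LYP-D3(BJ)/def2-SVP in the gas phase wherever nothing else is named, with each barrier counted from the separated molecules. For the geometry's own level the calculation finds a 10.7 kcal/mol barrier in electronic energy above the separated molecules at B3LYP-D3(BJ)/def2-SVP in the gas phase. The accompanying energy balance is a reaction energy of -46.3 kcal/mol in electronic energy between the separate, relaxed molecules of the two sides at B3LYP-D3(BJ)/def2-SVP in the gas phase. What does the second level give for the same step? The single points yield a 20.8 kcal/mol barrier in electronic energy above the separated molecules at B3LYP/6-31G(d)//B3LYP-D3(BJ)/def2-SVP in the gas phase, and going from B3LYP-D3(BJ)/def2-SVP to B3LYP/6-31G(d)//B3LYP-D3(BJ)/def2-SVP, in electronic energy in the gas phase, raises the barrier, counted from the separated molecules, by 10.1 kcal/mol. The balance of the two sides is here a reaction energy of -36.0 kcal/mol in electronic energy between the separate, relaxed molecules of the two sides at B3LYP/6-31G(d)//B3LYP-D3(BJ)/def2-SVP in the gas phase. The third level remains. Its single points return a 12.6 kcal/mol barrier in electronic energy above the separated molecules at M06-2X/6-31G(d)//B3LYP-D3(BJ)/def2-SVP in the gas phase, beside a reaction energy of -52.5 kcal/mol in electronic energy between the separate, relaxed molecules of the two sides at M06-2X/6-31G(d)//B3LYP-D3(BJ)/def2-SVP in the gas phase. As for the difference, going from B3LYP-D3(BJ)/def2-SVP to M06-2X/6-31G(d)//B3LYP-D3(BJ)/def2-SVP, in electronic energy in the gas phase, raises the barrier, counted from the separated molecules, by 1.9 kcal/mol.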